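On the left of `COC(=O)C[NH2+:7][BH3-:4].C[C@H](C(F)(F)F)[CH:5]=[O:3]>>COC(=O)C[NH:7][BH2:4].C[C@H](C(F)(F)F)[CH2:5][OH:3]`, N7 carries H7, one other hydrogen, a methylene group bearing a methyl ester, and a bond to B4, while B4 carries H4 and two other hydrogens. The nitrogen is drawn with a positive formal charge and the boron with a negative one. In the other molecule, C5 is an aldehyde carbon double-bonded to O3, and the carbon next to it holds a methyl group and a trifluoromethyl group. Partner A is `[BH3-:4][NH2+:7]CC(=O)OC`, which bears H4, B4, H7 and N7, and partner B is `C[C@@H]([CH:5]=[O:3])C(F)(F)F`, which bears O3 and C5. The step drawn here, read from left to right, is a transfer of two hydrogens from an amine borane to a carbonyl group.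

Setting the two sides against each other, two bonds have to form, H7-O3 and H4-C5, and two have to break, H7-N7 and B4-H4. C5-O3 drops to a single bond. So H4 goes from boron to carbon and H7 goes from nitrogen to oxygen. Does all of this happen in one go, or is there an intermediate on the way? How far has each bond come at the top of the climb? Which partner gives up electrons, and what does it cost to bend each one into shape? How high is the barrier, and where does the step end?

In the calculation, the path runs in one stage. The saddle point has 1.40 Å for H7-O3 and 1.40 Å for H4-C5 and 1.12 Å for H7-N7 and 1.37 Å for B4-H4 at the transition state. The two bonds that break start out with an H7-N7 distance of 1.03 Å at the reactant end of the path and a B4-H4 distance of 1.23 Å. The two new bonds finish with an H7-O3 distance of 0.97 Å at the product end of the path and an H4-C5 distance of 1.11 Å.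

To put a figure on how far each bond has come, by bond order is meant the Wiberg bond order in the IAO basis, by charge the IAO charge, at B3LYP-D3(BJ)/def2-SVP. On the hydride side, B4-H4 has made 46% of its change in bond order at the transition state, and H4-C5 has made 44% of its change in bond order. At the transition state, B4-H4 and H4-C5 are about equally far along. On the proton side, H7-N7 has made 26% of its change in bond order at the transition state, and H7-O3 has made 29% of its change in bond order. B4-H4 is further along than H7-N7 at the transition state. Placing the saddle point along the path, the transition state is early.

Now the electrons. Partner A has given up 0.28 e of charge at the transition state, and partner B has taken up 0.28 e of charge at the transition state. And the orbitals? The gap from the HOMO of partner A to the LUMO of partner B at B3LYP-D3(BJ)/def2-SVP, 6.0 eV, is smaller than the gap from the HOMO of partner B to the LUMO of partner A at B3LYP-D3(BJ)/def2-SVP, 7.0 eV.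

Next comes the price of getting both molecules into shape. Unless something else is named, an energy here is an electronic energy at B3LYP-D3(BJ)/def2-TZVP on geometries from B3LYP-D3(BJ)/def2-SVP in the gas phase and a barrier is counted from the complex of the two partners. The electronic distortion energy of partner B at B3LYP-D3(BJ)/def2-SVP in the gas phase, 14.2 kcal/mol, is smaller than that of partner A, 17.9 kcal/mol. Against that cost stands an electronic interaction energy of -34.8 kcal/mol between the two distorted partners at the transition state at B3LYP-D3(BJ)/def2-SVP in the gas phase.

So how high is the climb? The calculation gives a 9.2 kcal/mol barrier at B3LYP-D3(BJ)/def2-TZVP//B3LYP-D3(BJ)/def2-SVP in the gas phase, in electronic energy, above the complex of the two partners. The step ends with a reaction energy of -22.7 kcal/mol at B3LYP-D3(BJ)/def2-TZVP//B3LYP-D3(BJ)/def2-SVP in the gas phase, in electronic energy, between the minima at the two ends of the path.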